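In `CC/[CH:7]=[CH:3]/[CH:8]=[CH2:6].c1coc(C[CH:4]=[O:5])c1>>CC[C@@H:7]1[CH:3]=[CH:8][CH2:6][C@H:4](Cc2ccco2)[O:5]1` an ethyl group sits on C7, at one end of the diene, and C6 at the other end is a bare methylene end. On the other partner, C4 is the aldehyde carbon, double-bonded to O5, and a methylene group joins C4 to a furan ring.

The step drawn here, read from left to right, is a hetero-Diels-Alder reaction of a diene with a heterodienophile.

What changes? C6-C4 forms and C7-O5 forms, closing a ring of six atoms that holds O5. C3-C7 drops to a single bond, C6-C8 drops to a single bond, C4-O5 drops to a single bond, and C8-C3 rises to a double bond.

What would one expect from these structures? The forecaster reasoned that the aldehyde would be a poor partner for this diene, with no strongly withdrawing group on the carbonyl and no strong donor on the diene. It reasoned that the orbital energy gap would be large. The forecaster thought the ethyl group would be only a weak donor. It thought the furylmethyl group would exert little electronic influence on the carbonyl.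

For the energy of the step, the forecaster reasoned that two pi bonds would be traded for two sigma bonds and a ring. It reasoned that converting a carbonyl pi bond would be less rewarding than converting an alkene pi bond. The lost diene conjugation should also count against the product.

How high is the barrier? The setting, unless another is named: electronic energy, ωB97M-V/def2-TZVP//B3LYP-D3(BJ)/def2-SVP, the gas phase, with a barrier measured from the separated molecules. The calculation gives a barrier of 20.3 kcal/mol in electronic energy above the separated molecules at ωB97M-V/def2-TZVP//B3LYP-D3(BJ)/def2-SVP in the gas phase. The blind forecast of 28.0 kcal/mol for the barrier in electronic energy above the separated molecules at ωB97M-V/def2-TZVP//B3LYP-D3(BJ)/def2-SVP in the gas phase turned out 7.7 kcal/mol too high.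

What happens to that barrier in other kinds of energy? Zero-point energy enters with a barrier of 22.6 kcal/mol in electronic energy with zero-point energy above the separated molecules at ωB97M-V/def2-TZVP//B3LYP-D3(BJ)/def2-SVP in the gas phase. Enthalpy comes as a barrier of 21.6 kcal/mol in enthalpy above the separated molecules at ωB97M-V/def2-TZVP//B3LYP-D3(BJ)/def2-SVP in the gas phase. Free energy appears as a barrier of 35.9 kcal/mol in free energy (harmonic, 1 atm) above the separated molecules at ωB97M-V/def2-TZVP//B3LYP-D3(BJ)/def2-SVP in the gas phase.

The treatment of low modes after Grimme gives each vibration an entropy between that of a harmonic oscillator and that of a free rotor, the softer the vibration the closer to the rotor, while zero-point energy and enthalpy stay harmonic. Low modes handled this way give a barrier of 36.9 kcal/mol in free energy (low modes after Grimme, 1 atm) above the separated molecules at ωB97M-V/def2-TZVP//B3LYP-D3(BJ)/def2-SVP in the gas phase.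

Turning to the standard state, the harmonic treatment gives a barrier of 34.0 kcal/mol in free energy (harmonic, 1 M) above the separated molecules at ωB97M-V/def2-TZVP//B3LYP-D3(BJ)/def2-SVP in the gas phase. The low-mode treatment there gives a barrier of 35.0 kcal/mol in free energy (low modes after Grimme, 1 M) above the separated molecules at ωB97M-V/def2-TZVP//B3LYP-D3(BJ)/def2-SVP in the gas phase.

What do other levels give on the same geometries? Level after level on the same structures (the saddle point and the minima on both sides, from B3LYP-D3(BJ)/def2-SVP), the barrier in electronic energy above the separated molecules in the gas phase reads 14.8 kcal/mol at B3LYP-D3(BJ)/def2-SVP, 21.2 kcal/mol at M06-2X/def2-TZVP, 19.5 kcal/mol at ωB97X-D/6-311+G(d,p) and 20.3 kcal/mol at ωB97M-V/def2-TZVP. Set against B3LYP-D3(BJ)/def2-SVP, M06-2X/def2-TZVP//B3LYP-D3(BJ)/def2-SVP raises the barrier, counted from the separated molecules, by 6.4 kcal/mol; both barriers are in electronic energy in the gas phase. In the same comparison, set against B3LYP-D3(BJ)/def2-SVP, ωB97X-D/6-311+G(d,p)//B3LYP-D3(BJ)/def2-SVP raises the barrier, counted from the separated molecules, by 4.7 kcal/mol; both barriers are in electronic energy in the gas phase.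

What do continuum media do? At B3LYP-D3(BJ)/def2-SVP, in electronic energy, a conductor-like polarizable continuum model of toluene in place of the gas phase raises the barrier, counted from the separated molecules, by 1.1 kcal/mol. At B3LYP-D3(BJ)/def2-SVP, in electronic energy, the SMD (solvation model based on density) continuum model of toluene in place of the gas phase raises the barrier, counted from the separated molecules, by 1.6 kcal/mol. At B3LYP-D3(BJ)/def2-SVP, in electronic energy, a conductor-like polarizable continuum model of acetonitrile in place of the gas phase raises the barrier, counted from the separated molecules, by 2.0 kcal/mol. At B3LYP-D3(BJ)/def2-SVP, in electronic energy, the SMD (solvation model based on density) continuum model of acetonitrile in place of the gas phase raises the barrier, counted from the separated molecules, by 2.2 kcal/mol.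

Where does the step lead? The path shows a reaction energy that comes to -21.4 kcal/mol in electronic energy between the minima at the two ends of the path at ωB97M-V/def2-TZVP//B3LYP-D3(BJ)/def2-SVP in the gas phase. It also has a reaction energy that comes to -19.2 kcal/mol in electronic energy between the minima at the two ends of the path at B3LYP-D3(BJ)/def2-SVP in the gas phase. The two sides show a reaction energy that comes to -31.3 kcal/mol in electronic energy between the separate, relaxed molecules of the two sides at ωB97M-V/def2-TZVP//B3LYP-D3(BJ)/def2-SVP in the gas phase. The blind forecast of -20.0 kcal/mol for the reaction energy in electronic energy between the separate, relaxed molecules of the two sides at ωB97M-V/def2-TZVP//B3LYP-D3(BJ)/def2-SVP in the gas phase turned out 11.3 kcal/mol too high.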